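What the forecaster could see were the drawn structures of the reactants and the product, the bonds that change, and the setting of the calculation. What it could not see was any number from that calculation. The reaction as drawn is `n1(CC)cc(nn1)COc1ccccc1/[CH:7]=[N:10]/c1ccc(cc1)F.[C:8]1([N:6]2CCC[C@H]2[C:4](=O)[OH:3])CCCC[CH:2]=1>>c1(F)ccc(cc1)[NH:10][C@@H:7](c1ccccc1OCc1cn(nn1)CC)[C@@H:2]1CCCC/[C:8]1=[N+:6]1/CCC[C@H]1[C:4](=O)[O-:3]`. On the left, the substrate has C7 double-bonded to N10, and N10 bears a fluorophenyl group. The cyclohexanone proline enamine has a five-membered ring containing N6, a six-membered ring containing the C8-C2 double bond, and a carboxylic acid with H3 on O3. On the right, C7 and C2 are bonded, the former H3 sits on N10, and N6-C8 is drawn double, while C8-C2 and C7-N10 are drawn single. N6 bears a formal positive charge and O3 a formal negative one. Two bonds form, C7-C2 and N10-H3, and one breaks, H3-O3. The step is an addition of a proline enamine to an imine.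

The forecaster reasoned that C2 would attack C7 while the acid would deliver H3 to N10 in one cyclic arrangement. It reasoned that in the gas phase the system should avoid separated charges at the saddle point. The forecaster concluded that proton transfer should keep pace with carbon-carbon bond formation, and it judged the barrier from that balance. The forecaster expected N10 to turn strongly basic under the attack at C7, so it expected H3 to sit roughly shared between O3 and N10. The forecaster expected the forming C7-C2 bond to be fairly advanced yet clearly partial.

How high is the saddle point? Values are gas-phase electronic energy, counted from the complex of the two partners. The structures and energies were taken from the neural network potential OrbMol v2. The computation yields an 11.7 kcal/mol barrier. The blind forecast of 13.0 kcal/mol for the barrier lay 1.3 kcal/mol too high. The step as a whole comes with a reaction energy of -8.3 kcal/mol, from one end of the path to the other. One arrangement and conformer of the partners was followed, and a lower one may exist.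

The geometry and the bonding of the saddle point are the next questions. Bond orders are Wiberg's, from GFN2-xTB. How far apart are the two carbons that become bonded? The computed structure shows a C7-C2 distance of 2.35 Å in the transition structure. The forecast of 2.02 Å for C7-C2 was 0.33 Å too short. Beside that stands C7-C2 at 1.58 Å at the product end of the path. The two carbons also carry a bond order of 0.25 for C7-C2 in the transition state.

What of the bonds around the enamine nitrogen? Here the calculation finds a bond order of 1.42 for C8-C2 and a bond order of 1.33 for N6-C8. On the imine, the computed structure has a bond order of 1.41 for C7-N10. The acid group shows a bond order of 1.40 for O3-C4.

That leaves the proton, which stands between O3 and N10. Its two contacts carry a bond order of 0.78 for N10-H3 and a bond order of 0.11 for H3-O3. Proton transfer thus runs ahead of carbon-carbon bond formation, whereas the forecaster expected the two to keep pace. As for distances, the nitrogen side has an N10-H3 distance of 1.06 Å at the saddle, beside an N10-H3 separation of 1.02 Å at the end of the path. For the acid bond, the calculation places H3-O3 at 0.98 Å in the path's first minimum beside H3-O3 of length 1.59 Å in the transition state. The forecast of 1.30 Å for H3-O3 proved 0.29 Å too short. The potential stands in for ωB97M-V/def2-TZVPD. A correction fitted to DFT on steps of this kind lowered the energy of the saddle point by three tenths of a kcal/mol. The electronic energies include no zero-point energy, and a hydrogen moves in this step.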